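What would the forecaster think first on seeing `FC(F)(F)[C:8]1=[C:2](Cl)[CH2:6][C:9](=[O:3])[CH2:5]1>>[O+:3]#[C-:9].FC(F)(F)[C:8]([C:2](Cl)=[CH2:6])=[CH2:5]`? The forecaster thought of C9 giving up both ring bonds in one concerted motion. I read the drawing myself before going on. The ring has five members: C9, C5, C8, C2 and C6. C9 carries O3 as a carbonyl group. C5 and C6 are methylene carbons, one on each side of C9. C8 and C2 share the ring double bond. C8 bears the trifluoromethyl group. C2 bears the chlorine. The right side holds `[C-]#[O+]` and `C=C(Cl)C(=C)C(F)(F)F`.

The step drawn here, read from left to right, is a cheletropic loss of carbon monoxide from a cyclic ketone to a diene.

I fix the list of changes now. Two bonds break, C6-C9 and C5-C9. C6-C2 rises to a double bond. C8-C5 rises to a double bond. C2-C8 drops to a single bond. C9-O3 rises to a triple bond as C9 and O3 leave as carbon monoxide. The four other ring carbons stay as a diene. That settles the bookkeeping, and I move on to the forecast.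

The forecaster reasoned that two strong carbon-carbon single bonds would have to stretch before the new bonds offered compensation. It thought the chlorine and the trifluoromethyl group would withdraw electron density from the developing diene. It assumed that other effects of ring opening would largely cancel this. It concluded that the barrier should sit close to the value for the parent ring. It argued that chlorine would polarize its end of the ring more strongly. It expected C6-C9 to be the longer of the two stretched bonds and C5-C9 the shorter. It pictured a central transition state, with both bonds partway to cleavage.

Now I turn to the calculation. Unless something else is named, an energy here is a free energy (harmonic, 1 M) at ωB97M-V/def2-TZVP on geometries from B3LYP-D3(BJ)/def2-SVP in the gas phase, and a barrier is counted from the minimum at the reactant end of the path.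

I begin with the overall shape of the path. The path runs in one stage. I note a single imaginary frequency of 483i cm-1. Now the balance between the two ends. Here I get a reaction energy in free energy (harmonic, 1 M) between the minima at the two ends of the path at ωB97M-V/def2-TZVP//B3LYP-D3(BJ)/def2-SVP in the gas phase that comes to 17.1 kcal/mol. Next I ask how high the climb is. The calculation gives a 54.1 kcal/mol barrier in free energy (harmonic, 1 M) above the minimum at the reactant end of the path at ωB97M-V/def2-TZVP//B3LYP-D3(BJ)/def2-SVP in the gas phase. The blind forecast of 47.0 kcal/mol for the barrier in free energy (harmonic, 1 M) above the minimum at the reactant end of the path at ωB97M-V/def2-TZVP//B3LYP-D3(BJ)/def2-SVP in the gas phase lies 7.1 kcal/mol under the calculated value.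

I go back to the ring bonds and take the one on the chlorine side. Its length runs from C6-C9 at 1.53 Å at the reactant end of the path to C6-C9 at 2.16 Å at the transition state. The forecast of 2.22 Å for C6-C9 is 0.06 Å longer than the calculated value and counts as a hit. The bond on the trifluoromethyl side is my next stop. There I read C5-C9 at 1.53 Å at the reactant end of the path and then C5-C9 at 2.10 Å at the transition state. The forecast of 2.15 Å for C5-C9 is 0.05 Å longer than the calculated value and counts as a hit. I put the two side by side. C6-C9 at the transition state, 2.16 Å, is longer than C5-C9, 2.10 Å.

Next I want the bonding among these atoms. The charges are IAO charges and the bond orders are of Wiberg's kind, in the IAO basis, at B3LYP-D3(BJ)/def2-SVP. I look at the chain of four carbons. Its outer links show a bond order of 1.42 for C6-C2 at the transition state and a bond order of 1.39 for C8-C5. The link between them shows a bond order of 1.35 for C2-C8. The departing fragment has a bond order of 2.29 for C9-O3.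

I check the atoms one at a time. The carbonyl carbon is my first stop. I set C9 with a charge of 0.40 e at the reactant end of the path beside C9 with a charge of 0.22 e at the transition state. The methylene ends come next. I find C6 with a charge of -0.31 e at the reactant end of the path and C6 with a charge of -0.28 e at the transition state. On the other side I find C5 with a charge of -0.30 e at the reactant end of the path and C5 with a charge of -0.25 e at the transition state.

The motion itself comes next. Of the stretching of the two breaking bonds in the imaginary mode, C6-C9 makes up 46%.

One question remains. How far have the ring bonds come? I read a bond order of 0.38 for C6-C9 at the transition state and a bond order of 0.42 for C5-C9. C6-C9 has covered 60% of the way to its product bond order, and C5-C9 has covered 57% of the way to its product bond order. On average the two breaking bonds stand at 58% of their change in bond order. At the transition state, C6-C9 and C5-C9 are about equally far along. The balance between them comes to a synchronicity of 0.97 at the transition state. The blind forecast that the transition state would be central holds: this is a central transition state.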